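`CC1(C#N)CC[C:7](=[O+:2][O-:3])CC1`

The reacting atoms C7, O2 and O3 sit at one corner of a six-membered carbon ring, and the ring carbon across from C7 carries a methyl group and a cyano group: `CC1(C#N)CC[C:7](=[O+:2][O-:3])CC1>>CC1(C#N)CC[C:7]2(CC1)[O:2][O:3]2`. As drawn, from left to right, this step is a closure of a carbonyl oxide to a dioxirane.

The left side is one molecule, neutral overall, with separated formal charges: O2 carries the plus charge and O3, at the end of the chain, carries the minus charge. C7 is joined to O2 by a double bond, and O3 has no bond to C7. The right side is also one molecule, the dioxirane, and it carries no formal charges. One new bond appears, C7-O3, and it closes a three-membered ring of C7, O2 and O3. C7-O2 drops to a single bond. No bond is broken outright as drawn. C7 has three bonded neighbours on the left and four on the right, and it now belongs to two rings, the new three-membered ring and the six-membered carbon ring, which meet at that one atom. O3 has one bond on the left and two on the right. No atom enters or leaves.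

Everything here is at B3LYP-D3(BJ)/def2-SVP in the gas phase, the geometries and harmonic frequencies too; both reaction energies are taken between the reactant and the product, each at its lowest located minimum, the reactant side's energy being taken off the product side's; the class is one in which one molecule becomes another; ideal gases, 1 atm for each species, 298.15 K: so the free energies are defined; the entropy term is the step's change of entropy times minus the temperature, and entropy that is lost gives that term a plus sign. The correction of this step is +1.4 kcal/mol: its reaction energy is -21.5 kcal/mol in electronic energy and -20.1 kcal/mol in free energy. The entropy term alone comes to +1.0 kcal/mol: as many molecules leave as entered, and what changes is mostly vibration; what is left of the correction, +0.4 kcal/mol, is zero-point energy and thermal enthalpy. Whatever the class, over 17,607 computed steps in which one molecule becomes another, the largest with 26 non-hydrogen atoms, +0.1 kcal/mol is the median correction, and from -1.6 kcal/mol to +3.1 kcal/mol lie four in five; for a step whose class is not counted, that gives the rule by the count of molecules: the electronic reaction energy as it stands, margin 3.0 kcal/mol. +1.1 kcal/mol is the median correction of 32 counted steps of this one class; four in five of them lie from +0.3 kcal/mol to +1.6 kcal/mol; this step's own correction lies inside that range. To estimate the reaction energy in free energy of a further step of this class, add 1.1 kcal/mol to its electronic reaction energy and allow a margin of 0.8 kcal/mol, that range's farthest reach from its median, which covers at least four in five of the counted steps; such a margin covers the correction alone and says nothing of how accurate either reaction energy is; 0.8 kcal/mol on a median correction of 1.1 kcal/mol: more than half: what the class adds for a further step is the direction of the correction more than a number. Worked on this step, the rule by the count of molecules keeps -21.5 kcal/mol; the calculation has -20.1 kcal/mol; the two lie 1.4 kcal/mol apart, inside the count's margin of 3.0 kcal/mol. The class's rule on this step: -21.5 kcal/mol plus 1.1 kcal/mol gives -20.4 kcal/mol, which lies 0.3 kcal/mol from the computed -20.1 kcal/mol, inside the class's margin of 0.8 kcal/mol; of the two the class's rule lands nearer.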